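How far, and which way, is the energy of a step like this one corrected, and what margin do I keep on a further step?

Let us start from the drawing: `O=c1o[cH:6][c:5](C(F)(F)F)[cH:9][cH:8]1.c1coc([C:4]#[CH:7])n1>>O=C1O[C@H:6]2[C:5](C(F)(F)F)=[CH:9][C@@H:8]1[C:4](c1ncco1)=[CH:7]2`. As drawn, from left to right, this step is a Diels-Alder reaction of a 2-pyrone with an alkyne.

Look first at what surrounds the reacting atoms. The pyrone, `O=c1[cH:8][cH:9][c:5](C(F)(F)F)[cH:6]o1`, is a six-membered lactone ring, and it reacts at C6 and C8, the two ends of the carbon chain C6, C5, C9, C8. C6 stands next to the ring oxygen, and C8 stands next to the lactone carbonyl carbon. The trifluoromethyl group sits on C5, the neighbour of C6. The other molecule, `[CH:7]#[C:4]c1ncco1`, is a terminal alkyne: C7 carries a hydrogen, and C4 carries an oxazole ring, attached through the ring carbon between its oxygen and its nitrogen.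

The right-hand side holds one molecule, `O=C1O[C@@H:6]2[CH:7]=[C:4](c3ncco3)[C@H:8]1[CH:9]=[C:5]2C(F)(F)F`, a bicyclic lactone with C6 and C8 as its bridgeheads. The new bonds are C8-C4 and C6-C7. The oxazole-bearing C4 is therefore joined to C8, and the hydrogen-bearing C7 is joined to C6, next to the carbon with the trifluoromethyl group. With the pyrone drawn in alternating single and double bonds, C5-C6 drops to a single bond, C8-C9 drops to a single bond, and C9-C5 rises to a double bond. C4-C7 is a triple bond on the left and a double bond on the right.

In this class two molecules become one; each reaction energy is the difference between the separate, relaxed molecules of the two sides: what the product side has, less what the reactant side has; everything here is at B3LYP-D3(BJ)/def2-SVP in the gas phase, the geometries and harmonic frequencies too; 298.15 K, every species an ideal gas at 1 atm. In electronic energy the reaction energy is -44.4 kcal/mol, in free energy -26.0 kcal/mol: this step's correction comes to +18.4 kcal/mol. By itself the entropy term is +15.1 kcal/mol: of two molecules' translation and rotation only one molecule's is left in the product; the rest of the correction, +3.3 kcal/mol, is zero-point energy and thermal enthalpy. Across all classes, over 22,021 computed steps in which two molecules become one (none larger than 28 non-hydrogen atoms), the corrections centre on a median of +18.1 kcal/mol, with four in five between +16.1 kcal/mol and +19.7 kcal/mol; where no class is known, add 18.1 kcal/mol to the electronic reaction energy and keep a margin of 2.0 kcal/mol. The margin is too narrow for some kinds of joining, though, whose correction is only about 15 kcal/mol. Narrowed to this class (389 counted steps) the median correction is +18.1 kcal/mol and four in five fall between +16.6 kcal/mol and +18.9 kcal/mol; this step's own correction lies inside that range. To estimate the reaction energy in free energy of a further step of this class, add 18.1 kcal/mol to its electronic reaction energy and allow 1.5 kcal/mol, as far as that range reaches from the median; the margins told here describe the correction's spread, not the reaction energy's accuracy. The coarser rule, worked on this step, gives -26.3 kcal/mol where the calculation has -26.0 kcal/mol: 0.3 kcal/mol apart, inside the coarser rule's margin of 2.0 kcal/mol. By the class's rule the estimate is -44.4 kcal/mol plus 18.1 kcal/mol, or -26.3 kcal/mol: a gap of 0.3 kcal/mol to the computed -26.0 kcal/mol, inside that rule's margin of 1.5 kcal/mol; of the two rules neither lands nearer.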